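A: Two structures, nothing else: `C[C:1]1=[C:2](C)[C@@H:9](C(F)(F)F)[C:3]1=O>>C[C:1](/[C:2](C)=[CH:9]/C(F)(F)F)=[C:3]=O`. The forecaster reasoned straight away that the price of this opening would lie in breaking a carbon-carbon single bond and in twisting the two ring ends.

B: Before the price, read me the drawing. What sits where on the left?

A: The ring has four atoms. C3 carries the carbonyl oxygen and is bonded to C1 and C9. C9 carries the trifluoromethyl group and a hydrogen, and it is bonded to C2. C1 and C2 each carry a methyl group, with a double bond drawn between them.

B: And on the right?

A: The ring is gone. C3-C9 breaks, C2-C9 rises to a double bond, C3-C1 rises to a double bond, and C1-C2 drops to a single bond. The trifluoromethyl group stands trans to C1 across the new double bond.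

A: The step drawn here, read from left to right, is an electrocyclic ring opening of a cyclobutenone to a vinylketene.

B: What went into the reasoning on the height of the climb?

A: The forecaster reasoned that the conjugation growing between the new double bond and the ketene would help to pay that price. The forecaster assumed that the two methyl groups would shave a little off the barrier through mild donation.

B: Does the trifluoromethyl group enter?

A: The forecaster reasoned that the group would rotate outward, away from the ketene, and that this rotation would carry the lower barrier of the two.

B: And the saddle point itself?

A: The forecaster pictured the breaking bond as well stretched but short of full separation. The forecaster reasoned that the opening would be close to thermoneutral in electronic energy, so the transition state should sit centrally between reactant and product.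

B: Now the calculation. How high is the climb?

A: What follows is electronic energy at ωB97M-V/def2-TZVP on geometries from B3LYP-D3(BJ)/def2-SVP in the gas phase wherever nothing else is named, with each barrier counted from the reactant at its lowest located minimum. The calculation gives a barrier of 29.0 kcal/mol in electronic energy above the reactant at its lowest located minimum at ωB97M-V/def2-TZVP//B3LYP-D3(BJ)/def2-SVP in the gas phase. The blind forecast of 27.0 kcal/mol for the barrier in electronic energy above the reactant at its lowest located minimum at ωB97M-V/def2-TZVP//B3LYP-D3(BJ)/def2-SVP in the gas phase lies 2.0 kcal/mol under the calculated value and counts as a hit.

B: And between the two ends of the step?

A: Between the two sides stands a 5.1 kcal/mol reaction energy in electronic energy between the separate, relaxed molecules of the two sides at ωB97M-V/def2-TZVP//B3LYP-D3(BJ)/def2-SVP in the gas phase. At this level the opening lies further uphill than the forecaster's guess of close to thermoneutral.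

B: What marks the saddle point?

A: The optimised structure has a single imaginary frequency of 488i cm-1.

B: How far apart are the two ring carbons there?

A: In the calculation the path runs from C3-C9 at 1.58 Å at the reactant end of the path to C3-C9 at 2.16 Å at the transition state. For the breaking bond, the forecast of 2.10 Å for C3-C9 is 0.06 Å shorter than the calculated value and counts as a hit.

B: What do the two carbons of that bond carry?

A: Charges are IAO charges and bond orders are Wiberg bond orders in the IAO basis, at B3LYP-D3(BJ)/def2-SVP. The calculation sets 0.37 e on C3 at the reactant end of the path beside 0.41 e on C3 at the transition state. The neighbouring atom shows -0.22 e on C9 at the reactant end of the path and -0.32 e on C9 at the transition state.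

B: How far have the bonds come at the saddle point?

A: The computed geometry has C3-C9 with a bond order of 0.37 and C1-C2 with a bond order of 1.37. Beside these stand C3-C1 with a bond order of 1.32 and C2-C9 with a bond order of 1.30. C3-C9 has made 62% of its change in bond order. Along the path the bonds change in one stage. On the look of the transition state, the blind forecast that the transition state would be central does not hold: this is a late transition state.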